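`CO[C:7]#[CH:1].CCO[BH:8]OCC`

I have C7 at one end of a carbon-carbon triple bond, and a methoxy group sits on it. C1 is the other end of that triple bond, and it holds one hydrogen and nothing else. The second partner has B8 at its centre. Two ethoxy groups sit on B8 through their oxygens, and the third thing on B8 is H8. I write the step down as drawn: `CO[C:7]#[CH:1].CCO[BH:8]OCC>>CCO[B:8](OCC)[C:7](OC)=[CH2:1]`. As drawn, from left to right, this step is a hydroboration of an alkyne by a free monomeric borane, boron and hydrogen adding to one side over four centres.

Now I compare the two sides. On the right, B8 is joined to C7, and C7 still holds the methoxy group. C1 holds two hydrogens, and H8 is one of them. B8 keeps both ethoxy groups. C7-B8 is a new bond. C1-H8 is a new bond. B8-H8 breaks. So two bonds form and one breaks, and all three sit among the same four atoms: C7, C1, H8 and B8.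

The drawing gives me no heights and no sequence. For those I need the calculation. Unless something else is named, barriers are counted from the complex of the two partners and given in electronic energy, in the gas phase, at B3LYP-D3(BJ)/def2-SVP. By bond order is meant the Wiberg bond order in the IAO basis.

I look at C7-B8, C1-H8 and B8-H8 on the climb. 25% into the stretch of the path in which the bonds change, the electronic energy at B3LYP-D3(BJ)/def2-SVP in the gas phase stands at 25.4 kcal/mol above the complex of the two partners; C7-B8 is 2.12 Å long (bond order 0.24), C1-H8 is 2.22 Å long (0.01), B8-H8 is 1.22 Å long (0.89).

Where does the transition state lie? The transition state is reached at 53% of the stretch of the path in which the bonds change. Do I call that early or late? Early or late is judged here by the bond orders: on average the three forming and breaking bonds have come 35% of their way at the transition state (early under 40%, late over 60%), which makes it early; the place on the way, in per cent of the stretch, is a second measure. How high is that saddle point? The calculation gives a 35.2 kcal/mol barrier above the complex of the two partners, in electronic energy at B3LYP-D3(BJ)/def2-SVP in the gas phase. Beside it I put the second computed figure, a 37.0 kcal/mol barrier above the complex of the two partners, in electronic energy at ωB97M-V/def2-TZVP//B3LYP-D3(BJ)/def2-SVP in the gas phase.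

Now the sequence. Do C7-B8 and C1-H8 change together or one after the other? Along the path C7-B8 changes before C1-H8. Where is each of these two bonds half changed? C7-B8 is half changed at 47% of the stretch of the path in which the bonds change, and C1-H8 is half changed at 66% of that stretch. At the transition state, which of the two has come further? C7-B8 is further along than C1-H8 at the transition state. The path runs in one stage.

I look again at the atoms C7, B8, C1 and H8. 100% into the stretch of the path in which the bonds change, the electronic energy at B3LYP-D3(BJ)/def2-SVP in the gas phase stands at 16.3 kcal/mol below the complex of the two partners; C7-B8 is 1.53 Å long (bond order 0.89), C1-H8 is 1.11 Å long (0.90), B8-H8 is 1.98 Å long (0.05). At 100% of that stretch the path is not yet at its end: the energy there lies 33.5 kcal/mol above the minimum at the product end of the path. The computed path carries a reaction energy of -49.8 kcal/mol between the minima at the two ends of the path, in electronic energy at B3LYP-D3(BJ)/def2-SVP in the gas phase.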